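What changes between the two sides of this step, atom by atom?

Start with the groups on and next to the reacting atoms, and read them off this drawing: `C[C:6](=[CH2:7])[CH-:1][N+:3](c1c(F)c(F)c(F)c(F)c1F)=[CH2:4]>>C[C:6]1=[CH:1][N:3](c2c(F)c(F)c(F)c(F)c2F)[CH2:4][CH2:7]1`. The step drawn here, read from left to right, is a 1,5-electrocyclisation of a C-vinyl azomethine ylide.

On the left stands one open-chain molecule, the ylide. Its central atom is N3, which carries a formal positive charge and a pentafluorophenyl group. N3 has two further carbon neighbours. C4 is a methylene end, joined to N3 by a double bond. C1 is joined to N3 by a single bond and carries one hydrogen and the formal negative charge. Next along the chain comes C6, which is joined to C1 by a single bond and bears a methyl group. C6 is also joined by a double bond to C7, a second methylene end. The two methylene ends, C4 and C7, are the atoms that meet.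

On the right stands one neutral molecule, with a five-membered ring of four carbons and one nitrogen: N3, C1, C6, C7 and C4 in that order. The formal charges of the left side are gone. The one new bond is C4-C7, a single bond between two carbons that each carry two hydrogens. No bond breaks outright; the other changes are changes of bond order. N3-C4 drops to a single bond, C6-C7 drops to a single bond, and C1-C6 rises to a double bond. That ring double bond carries the methyl group at C6 and one hydrogen at C1.

A reaction energy is the difference between the reactant and the product, each at its lowest located minimum; both levels are run on one set of geometries, from B3LYP-D3(BJ)/def2-SVP; the comparison is of electronic energies in the gas phase. This step's reaction energy reads -50.3 kcal/mol at M06-2X/def2-TZVP and -51.8 kcal/mol at ωB97M-V/def2-TZVP; that is a shift of -1.5 kcal/mol. For this class (124 counted steps), the same change of level shifts the reaction energy by -3.5 kcal/mol in the median, by -4.4 kcal/mol to -2.1 kcal/mol in eight of ten; this step, one of those counted, lies over that span. On a further step of the class, the class's rule gives its reaction energy at ωB97M-V/def2-TZVP as the one at M06-2X/def2-TZVP less 3.5 kcal/mol; the margin is 1.4 kcal/mol, that span's farthest reach from its median; such a margin covers the move from one level to the other and says nothing of the error left at the second. Applied to this step, the rule turns -50.3 kcal/mol into -53.8 kcal/mol (less 3.5 kcal/mol), against -51.8 kcal/mol at ωB97M-V/def2-TZVP; 2.0 kcal/mol apart, outside the margin.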